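The 2-furyl member: `F[B-:1](F)([CH2:2][CH:9]=[CH2:5])[N+:4](Cc1ccco1)=[CH2:6]>>F[B:1](F)[N:4](Cc1ccco1)[CH2:6][CH2:5][CH:9]=[CH2:2]`. The ethoxycarbonyl member: `CCOC(=O)C[N+:4]([B-:1](F)(F)[CH2:2][CH:9]=[CH2:5])=[CH2:6]>>CCOC(=O)C[N:4]([B:1](F)F)[CH2:6][CH2:5][CH:9]=[CH2:2]`.

One class holds both reactions shown: taken from left to right as drawn, either one is a transfer of the allyl group from boron to the imine carbon within the adduct of an allylborane with an imine, over a ring of six, giving an aminoborane.

Common to both members is the whole reacting core, so one account covers the two. On the left-hand side, B1 carries two fluorines, is bonded to N4, and holds the allyl chain through C2; that chain runs on to C9 and ends in the methylene carbon C5, with a double bond between C9 and C5. B1 has a formal negative charge and N4 a formal positive one, and N4 is double-bonded to the methylene carbon C6. On the right-hand side stands an aminoborane with no formal charges: B1 has three bonds, and N4 bears a four-carbon chain of C6, C5, C9 and C2, in that order. The new bond is C5-C6. C2-B1 is gone. N4-C6 drops to a single bond, C5-C9 drops to a single bond, and C9-C2 rises to a double bond.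

The one group that differs hangs on the methylene carbon attached to N4: a 2-furyl group in the 2-furyl member, an ethoxycarbonyl group in the ethoxycarbonyl member. On both sides it stands one carbon away from N4, and none of its own atoms has a bond that changes.

Lower means more negative or less positive, and a lower member is named only where the two differ by more than 1.0 kcal/mol; reactants and products keep their gas-phase structures, and the solvent model is applied to these in a single-point calculation; right-hand side less left-hand side, taken between the reactant and the product, each at its lowest located minimum: that is either member's reaction energy; neither the kind of energy nor the level changes: each number is an electronic reaction energy at B3LYP-D3(BJ)/def2-SVP.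

The reaction energies in the gas phase are -24.4 kcal/mol (the 2-furyl member) and -26.0 kcal/mol (the ethoxycarbonyl member); the two differ by 1.6 kcal/mol, with the ethoxycarbonyl member the lower.

In a conductor-like polarizable continuum model of toluene the 2-furyl member shows a reaction energy of -21.1 kcal/mol, the ethoxycarbonyl member one of -23.2 kcal/mol; the ethoxycarbonyl member's reaction energy is the lower of the two, by 2.1 kcal/mol.

Subtracting the 2-furyl member's reaction energy from the ethoxycarbonyl member's gives the energy of a formal exchange: the ethoxycarbonyl member's reaction forwards, the 2-furyl member's backwards.

Putting the conductor-like model of toluene in place of the gas phase shifts the 2-furyl member's reaction energy by +3.3 kcal/mol and the ethoxycarbonyl member's by +2.8 kcal/mol; the difference reads -1.6 kcal/mol in the gas phase and -2.1 kcal/mol in the conductor-like model of toluene and so changes by 0.5 kcal/mol.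

From 134 reactions of this class 182 pairs were formed and counted: a pair's difference changes by a median of 0.3 kcal/mol, against 3.0 kcal/mol for a reaction energy alone, both as sizes; in eight pairs out of ten the change is 0.6 kcal/mol or less; 102 pairs can be ranked in the gas phase, and in the conductor-like model of toluene the ranking is unchanged in 95, reversed in none and lost, as too close, in 7; the pairs counted for the class include this pair.

If a further pair from the class is to be judged, take the difference as it stands in the gas phase and use that value in the conductor-like model of toluene: eight pairs out of ten stay within 0.6 kcal/mol; in 95 of the 102 ranked pairs the lower member stays the same; single reaction energies are shifted at least twice as much, 3.0 kcal/mol against 0.3 kcal/mol in the median; whether the continuum model is right in itself, these counts do not say.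

Carried over unchanged, this pair's difference would be off by 0.5 kcal/mol, within the 0.6 kcal/mol allowed; in the gas phase as in the conductor-like model of toluene, the lower reaction energy belongs to the ethoxycarbonyl member.

How often such an estimate holds was counted on some computed cases of the class; for further cases it may hold less often.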